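The reactant end of the path holds two molecules, the alcohol `OCC(F)F` and the ketone `COc1cccc(C(=O)C(F)(F)F)c1`, and the reaction as drawn is `FC(F)[CH2:6][OH:8].COc1cccc([C:9](C(F)(F)F)=[O:5])c1>>FC(F)[CH:6]=[O:8].COc1cccc([C@@H:9](C(F)(F)F)[OH:5])c1`. The step drawn here, read from left to right, is an uncatalysed transfer of two hydrogens from an alcohol to a carbonyl group.

In the alcohol, C6 is a methylene carbon: it carries a difluoromethyl group, O8 and two hydrogens, one of them named H6, and O8 carries H8. In the ketone, C9 is double-bonded to O5 and also carries the trifluoromethyl group and a benzene ring with a methoxy group at the meta position. On the right of the arrow, C9 holds the former H6 and O5 holds the former H8, so the ketone has become a secondary alcohol and the starting alcohol has become the aldehyde `[O:8]=[CH:6]C(F)F`. Two bonds form, H6-C9 and H8-O5, and two break, H6-C6 and O8-H8. C6-O8 rises to a double bond and C9-O5 drops to a single bond. As drawn, the difluoromethyl group, the trifluoromethyl group and the ring keep all their bonds. The height of the path and the timing of the two transfers are the open matters.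

For the energies that come next, unless the sentence names something else, read every energy as electronic energy at B3LYP-D3(BJ)/def2-SVP in the gas phase and every barrier as measured from the complex of the two partners. For the bonds, by bond order is meant the Wiberg bond order in the IAO basis, by charge the IAO charge.

The atoms to look at are H6 and H8, with the four bonds that join them to C6, C9, O8 and O5. 1% of the way along the stretch of the path in which the bonds change, the electronic energy at B3LYP-D3(BJ)/def2-SVP in the gas phase lies 12.5 kcal/mol above the complex of the two partners; H6-C9 measures 1.96 Å (bond order 0.04), H8-O5 measures 1.64 Å (0.11), H6-C6 measures 1.10 Å (0.89), O8-H8 measures 0.98 Å (0.76).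

Where on this stretch does the transition state lie? The transition state comes at 50% of the stretch of the path in which the bonds change. The next atom to look at is H6, drawn on C6 on the left of the arrow and on C9 on the right. 50% of the way along the stretch of the path in which the bonds change, the electronic energy at B3LYP-D3(BJ)/def2-SVP in the gas phase lies 34.9 kcal/mol above the complex of the two partners; H6-C9 measures 1.36 Å (bond order 0.44), H8-O5 measures 1.14 Å (0.50), H6-C6 measures 1.33 Å (0.47), O8-H8 measures 1.26 Å (0.37).

How high is this crossing? The calculation gives a barrier of 34.9 kcal/mol above the complex of the two partners, in electronic energy at B3LYP-D3(BJ)/def2-SVP in the gas phase. Beside it stands a barrier of 40.4 kcal/mol above the complex of the two partners, in electronic energy at ωB97M-V/def2-TZVP//B3LYP-D3(BJ)/def2-SVP in the gas phase.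

Do H8-O5 and H6-C9 change one after the other, or at the same time? Along the path H8-O5 and H6-C9 change together. Along the path the bonds change in one stage.

How far have the four bonds come at the transition state? At the transition state the four forming and breaking bonds stand, on average, at 54% of their change in bond order; under 40% counts as early and over 60% as late, so it is central; the per cent of the stretch measures something else, the place on the way.

How do the two bonds at H8 stand against each other at that point? H8-O5 and O8-H8 are about equally far along at the transition state. And the two bonds at H6? H6-C6 and H6-C9 are about equally far along at the transition state.

From the point at 50% of the stretch of the path in which the bonds change, the energy has 24.2 kcal/mol yet to fall to the minimum at the product end of the path. The step as a whole has a reaction energy that comes to 10.7 kcal/mol between the minima at the two ends of the path, in electronic energy at B3LYP-D3(BJ)/def2-SVP in the gas phase.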